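The bonds to be made and broken can be read off the reaction as drawn, `O=[N+]([O-])c1cccc([C:2]#[C:3][CH2:8][S:4][CH:5]=[CH2:9])c1>>O=[N+]([O-])c1cccc([C:2]([CH2:9][CH:5]=[S:4])=[C:3]=[CH2:8])c1`. C9-C2 forms and S4-C8 breaks. The step drawn here, read from left to right, is a propargyl Claisen-type [3,3]-sigmatropic rearrangement to an allene. In the reactant, S4 stands between the methylene carbon C8 and the alkene carbon C5. C8 is joined to C3 of the triple bond, whose other end, C2, bears the aryl ring with its nitro group. C5 is double-bonded to the terminal carbon C9. The chain C2, C3, C8, S4, C5, C9 thus has its two ends joined in the product, and its middle bond, S4-C8, breaks. The rest of the chain is redrawn around these two bonds. C5-S4 rises to a double bond, and C9-C5 drops to a single bond. C8-C3 rises to a double bond, and C3-C2, a triple bond in the reactant, stands as a double bond in the product. At the saddle point the reacting atoms form a ring of six atoms.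

The saddle point and the minima on both sides were optimised at B3LYP-D3(BJ)/def2-SVP in the gas phase, and every other level is a single point on those structures. What does the barrier come to at each of these levels? What does the reaction energy come to? And how far does each single-point barrier stand from the barrier at the level of the geometry? What follows is electronic energy at B3LYP-D3(BJ)/def2-SVP in the gas phase, with each barrier counted from the reactant at its lowest located minimum, wherever nothing else is named.

The reference for this step is a barrier that comes to 23.0 kcal/mol above the reactant at its lowest located minimum, in electronic energy at B3LYP-D3(BJ)/def2-SVP in the gas phase. Two of the single points share one functional and differ in basis set. One of this pair gives a barrier that comes to 24.3 kcal/mol above the reactant at its lowest located minimum, in electronic energy at PBE0-D3(BJ)/def2-SVP//B3LYP-D3(BJ)/def2-SVP in the gas phase. The other gives a barrier that comes to 25.1 kcal/mol above the reactant at its lowest located minimum, in electronic energy at PBE0-D3(BJ)/def2-TZVP//B3LYP-D3(BJ)/def2-SVP in the gas phase. Two further single points share one basis set and differ in functional. One of them yields a barrier that comes to 26.9 kcal/mol above the reactant at its lowest located minimum, in electronic energy at M06-2X/6-311+G(d,p)//B3LYP-D3(BJ)/def2-SVP in the gas phase. The remaining one yields a barrier that comes to 28.5 kcal/mol above the reactant at its lowest located minimum, in electronic energy at ωB97X-D/6-311+G(d,p)//B3LYP-D3(BJ)/def2-SVP in the gas phase.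

Now the far end of the path, the product set against the reactant. The reference here is a reaction energy that comes to -7.9 kcal/mol between the reactant and the product, each at its lowest located minimum, in electronic energy at B3LYP-D3(BJ)/def2-SVP in the gas phase. The pair that shares one functional gives a reaction energy that comes to -8.2 kcal/mol between the reactant and the product, each at its lowest located minimum, in electronic energy at PBE0-D3(BJ)/def2-SVP//B3LYP-D3(BJ)/def2-SVP in the gas phase and a reaction energy that comes to -5.0 kcal/mol between the reactant and the product, each at its lowest located minimum, in electronic energy at PBE0-D3(BJ)/def2-TZVP//B3LYP-D3(BJ)/def2-SVP in the gas phase. The pair that shares one basis set gives a reaction energy that comes to -4.9 kcal/mol between the reactant and the product, each at its lowest located minimum, in electronic energy at M06-2X/6-311+G(d,p)//B3LYP-D3(BJ)/def2-SVP in the gas phase and a reaction energy that comes to -6.6 kcal/mol between the reactant and the product, each at its lowest located minimum, in electronic energy at ωB97X-D/6-311+G(d,p)//B3LYP-D3(BJ)/def2-SVP in the gas phase.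

What separates each single-point barrier from the barrier at the level of the geometry? The levels come in the same order as before. Within the pair that shares one functional, from B3LYP-D3(BJ)/def2-SVP to PBE0-D3(BJ)/def2-SVP//B3LYP-D3(BJ)/def2-SVP the barrier, counted from the reactant at its lowest located minimum, rises by 1.3 kcal/mol; both barriers are in electronic energy in the gas phase. For its other member, from B3LYP-D3(BJ)/def2-SVP to PBE0-D3(BJ)/def2-TZVP//B3LYP-D3(BJ)/def2-SVP the barrier, counted from the reactant at its lowest located minimum, rises by 2.1 kcal/mol; both barriers are in electronic energy in the gas phase. Within the pair that shares one basis set, from B3LYP-D3(BJ)/def2-SVP to M06-2X/6-311+G(d,p)//B3LYP-D3(BJ)/def2-SVP the barrier, counted from the reactant at its lowest located minimum, rises by 3.9 kcal/mol; both barriers are in electronic energy in the gas phase. For its other member, from B3LYP-D3(BJ)/def2-SVP to ωB97X-D/6-311+G(d,p)//B3LYP-D3(BJ)/def2-SVP the barrier, counted from the reactant at its lowest located minimum, rises by 5.5 kcal/mol; both barriers are in electronic energy in the gas phase.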